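Two bonds have to be made in `C=C/[CH:7]=[N+:4](/C)[O-:5].C1COC([C:2]#[CH:6])O1>>C=C[C@H:7]1[N:4](C)[O:5][CH:6]=[C:2]1C1OCCO1`: C7-C2 and O5-C6. The step drawn here, read from left to right, is a 1,3-dipolar cycloaddition of a nitrone to an alkyne. The nitrone `C=C/[CH:7]=[N+:4](/C)[O-:5]` has its reacting atoms at the two ends of a chain of three: C7 is double-bonded to N4, and N4 is singly bonded to O5. N4 bears a methyl group and the formal positive charge, O5 bears the formal negative charge, and C7 bears a hydrogen and a vinyl group. The alkyne `C1COC([C:2]#[CH:6])O1` is terminal: C6 bears a hydrogen, and C2 is attached to the carbon between the two oxygens of a five-membered dioxolane ring. C7-N4 drops to a single bond, and C2-C6 drops to a double bond. The product `C=C[C@H:7]1[N:4](C)[O:5][CH:6]=[C:2]1C1OCCO1` holds a new five-membered ring and no formal charges. C7 is now a saturated stereocentre bearing the vinyl group, O5 links N4 to C6, and the new ring's carbon-carbon double bond carries the dioxolane ring on C2. Geometries from B3LYP-D3(BJ)/def2-SVP; on them electronic energies in the gas phase, barriers from the complex of the two partners. The barrier of this step: 16.7 kcal/mol at B3LYP-D3(BJ)/def2-SVP; 19.0 kcal/mol at B3LYP-D3(BJ)/def2-TZVP; the move, +2.3 kcal/mol. The median move among 55 steps of its class computed alike is +1.9 kcal/mol; the middle eight tenths reach from +1.3 kcal/mol to +2.7 kcal/mol: this step lies inside that span. The B3LYP-D3(BJ)/def2-TZVP barrier of a next step computed alike is estimated from its B3LYP-D3(BJ)/def2-SVP barrier by adding the class's median, and 0.8 kcal/mol is the allowance: for eight of ten or more of the counted steps the allowance was enough. With nothing added this step's barriers at B3LYP-D3(BJ)/def2-SVP and at B3LYP-D3(BJ)/def2-TZVP lie 2.3 kcal/mol apart; the sum comes to 18.6 kcal/mol with the median, 0.4 kcal/mol away: within the allowance. This step does not belong to the 55 steps counted.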